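Picture yourself handed two drawings and nothing else. The forecaster thought at once of a cycloaddition between a four-carbon chain with two double bonds and one double bond of a six-membered ring. Before we follow that reasoning, let us fix names: partner A is `[CH2:8]=[CH:5][C:7](=[CH2:6])Cl`, which bears C5, C6, C7 and C8, and partner B is `O=C1[CH:3]=[CH:2]C(=O)C(F)=C1`, which bears C2 and C3.

What can you read off the drawings yourself? Partner A carries a chlorine on C7, an inner carbon of its chain, and its two ends are the methylene carbons C6 and C8. Partner B is a ring of six carbons with two carbonyl groups, a fluorine on one of its double bonds, and only hydrogens on the other, the one between C2 and C3. In the product, C8-C2 forms and C6-C3 forms, so a new six-membered ring is fused onto the old one. In the drawn structures C8-C5 drops to a single bond, C7-C6 drops to a single bond, C2-C3 drops to a single bond, and C5-C7 rises to a double bond.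

Now the reasoning. The forecaster judged partner B to be a very strong acceptor of electrons, and it thought that the fluorine on the far double bond would make the ring more accepting still. It reasoned that the reacting double bond should be open to approach, since it bears no substituent. The chlorine was thought to be a mild donor that would help partner A somewhat. Because the chlorine stands on an inner carbon, the forecaster expected the two ends of the chain to be almost alike electronically. From that it inferred that the two new bonds should have similar lengths at the saddle point, and it guessed that C8-C2 would be the slightly shorter one, since C8 lies further from the chlorine. With so willing a pair, the forecaster expected a low barrier for a reaction of this kind. It concluded that the transition state should come early, with the two new bonds still long. A small addition from zero-point energy was expected on top.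

So much for the view from the drawings. What does the optimised saddle point look like? Its reacting atoms form a ring of six atoms, in the exo arrangement, and along the path the bonds change in one stage. Start with the bond at the end of the chain away from the chlorine: the structure has C8-C2 at 2.33 Å at the transition state. Here the forecast of 2.24 Å for C8-C2 was 0.09 Å too short, which counts as a hit. And the other new bond, at the methylene next to C7? There you find C6-C3 at 2.19 Å. For this distance, the forecast of 2.28 Å for C6-C3 was 0.09 Å too long, which counts as a hit. The guess that C8-C2 would be the shorter of the two new bonds does not hold, though: it is the longer one. For scale, the finished ring has C8-C2 at 1.54 Å at the product end of the path and C6-C3 at 1.53 Å.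

How far have the bonds come at that point? You need a convention before you can say: charges are IAO charges and bond orders are Wiberg bond orders in the IAO basis, at B3LYP-D3(BJ)/def2-SVP. By that count C8-C2 has made 31% of its change in bond order at the transition state, and C6-C3 has made 38% of its change in bond order. Put as one figure, on average the two forming bonds stand at 34% of their change in bond order. The calculation also assigns a synchronicity of 0.90 at the transition state. Where along the path does that place the saddle point? The blind forecast that the transition state would be early holds: the transition state is early.

Does charge pass between the two molecules on the way? It does: partner A has given up 0.16 e of charge at the transition state, and partner B has taken up 0.16 e of charge at the transition state.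

That leaves the height of the climb, and again a convention comes before the number: barriers are counted from the separated molecules; unless something else is named they are given in electronic energy with zero-point energy, in the gas phase, at ωB97M-V/def2-TZVP//B3LYP-D3(BJ)/def2-SVP. You can take the climb apart at the level of the geometry. Bending the chain costs 19.7 kcal/mol of electronic energy to distort partner A into its transition-state shape at B3LYP-D3(BJ)/def2-SVP in the gas phase. The ring needs 9.0 kcal/mol of electronic energy to distort partner B into its transition-state shape at B3LYP-D3(BJ)/def2-SVP in the gas phase. Against these stands an electronic interaction energy of -19.2 kcal/mol between the two distorted partners at the transition state at B3LYP-D3(BJ)/def2-SVP in the gas phase. The same level has a barrier of 9.6 kcal/mol in electronic energy above the separated molecules at B3LYP-D3(BJ)/def2-SVP in the gas phase. On the far side of the saddle point, the product lies at a -40.9 kcal/mol reaction energy in electronic energy with zero-point energy between the separate, relaxed molecules of the two sides at ωB97M-V/def2-TZVP//B3LYP-D3(BJ)/def2-SVP in the gas phase. And the climb itself, in the convention just named? The calculation finds a barrier of 17.6 kcal/mol in electronic energy with zero-point energy above the separated molecules at ωB97M-V/def2-TZVP//B3LYP-D3(BJ)/def2-SVP in the gas phase. On this height, the blind forecast of 14.5 kcal/mol for the barrier in electronic energy with zero-point energy above the separated molecules at ωB97M-V/def2-TZVP//B3LYP-D3(BJ)/def2-SVP in the gas phase was 3.1 kcal/mol too low.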